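`[c:12]1(-[c:10]2[cH:4]n(c3cccc[c:6]32)C)[c:2]([nH:3]c(=S)[nH]c1=O)-[c:11]1[c:5]2c(n(C)[cH:7]1)ccc[cH:1]2` is molecule A. Its walk starts at the methyl group on the nitrogen of an indole, crosses the pyrrole ring through C4 to C10, and follows the bond C10-C12 onto a pyrimidine ring. From C12, the ring continues through a carbonyl carbon, a nitrogen bearing hydrogen, a thiocarbonyl carbon, N3 and C2. At C2 the walk reaches the moving bond, C2-C11, and C11 belongs to the pyrrole ring of a second indole, which has its own methyl group on nitrogen.

`[cH:14]1cc(S(NC[C@@H]2CNCC2)(=O)=O)c([c:18](-c2nnn[nH]2)[c:19]1-[c:16]1[c:13]2c(sc([n:17]2)N)cc[cH:20]1)S(=O)(N)=O` is molecule B. Its walk starts at the amino group on the thiazole ring of a benzothiazole, runs through N17 to C13, and reaches C16 on the fused benzene ring. The moving bond, C16-C19, leads to a separate benzene ring. That ring holds a tetrazole at C18, a sulfonamide with a free amino group on the adjacent carbon, and a further sulfonamide whose nitrogen leads through a methylene group to a pyrrolidine.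

Each shows the passage of two linked aromatic rings through one plane. Each axis links a fused ring system to a single ring that carries another aromatic ring beside the axis. They differ in the rings at the axis: molecule A joins the pyrrole ring of an indole to a pyrimidine, whereas molecule B joins a benzene ring of a benzothiazole to a benzene ring.

Both geometries and energies are those of a neural network potential, OrbMol v2. Next to the axis of molecule A, C5 belongs to a fused ring, C7 bears a hydrogen, C12 bears an aryl ring and N3 bears a hydrogen. Going through the plane brings C12 of molecule A past C7 and N3 past C5. Around C16-C19 of molecule B, C18 bears an aryl ring, C14 bears a hydrogen, C13 belongs to a fused ring and C20 bears a hydrogen. Going through the plane brings C13 of molecule B past C14 and C20 past C18.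

Barriers count from the first minimum, in gas-phase electronic energy. Crossing the plane takes a climb of 4.9 kcal/mol to the saddle point for molecule A. One starting conformer of each molecule was followed. Counted from the start, the final form of molecule A is 2.3 kcal/mol higher, leaving 2.6 kcal/mol for the reverse step of molecule A. At the transition state the twist of one ring against the other of molecule A comes to 2°; it is about 40° in the form it leaves and about 35° in the form it reaches. The torsion angle C12-C2-C11-C5 of molecule A measures 177° in the transition state. Where C12 of molecule A passes C7, C6···H7 closes to 2.39 Å in the transition state; at the transition state, where N3 of molecule A meets C5, H3···H1 is down to 1.69 Å. The angle C2-C11-C5 of molecule A goes from 127° in the form it leaves to 129° in the transition structure and to 127° in the form it reaches. The potential was trained to match ωB97M-V with def2-TZVPD. C12-C10 of molecule A turns as well on the way.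

The other structure makes the same passage and meets a 12.9 kcal/mol barrier for molecule B. The end of molecule B lies at 0.4 kcal/mol against the start, which counts as level. A single saddle point was located per molecule, and more may exist. The twist about C16-C19 of molecule B goes from about 70° in the form it leaves to 2° in the transition structure and to about 60° in the form it reaches. Where C13 of molecule B passes C14, N17···H14 closes to 1.95 Å at the saddle point.

The barrier of molecule B is 8.0 kcal/mol higher than that of molecule A. Away from the axis, molecule A carries a carbonyl and a thiocarbonyl group, while molecule B carries sulfonyl groups and a pyrrolidine side chain. These are different molecules, so a gap in barrier need not come from the axis alone.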